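Question: for the endo cycloaddition `C/[CH:3]=[CH:7]/[CH:8]=[CH:2]/C#N.C[CH:4]=[O:1]>>C[C@@H:3]1[CH:7]=[CH:8][C@H:2](C#N)[O:1][C@@H:4]1C`, state what is meant by the barrier and how the quoted value depends on how it is evaluated.

The bonds change within a ring of six reacting atoms: O1, C4, C3, C7, C8 and C2. The diene `C/[CH:3]=[CH:7]/[CH:8]=[CH:2]/C#N` supplies four of them, the chain from C3 through C7 and C8 to C2. C3 carries a methyl group and C2 carries the cyano group. The aldehyde `C[CH:4]=[O:1]` supplies the other two, C4 and O1, and C4 carries a methyl group of its own. Read from the drawn structures, C3-C4 forms and C2-O1 forms, which closes the ring of the product `C[C@@H:3]1[CH:7]=[CH:8][C@H:2](C#N)[O:1][C@@H:4]1C`. Inside the chain, C3-C7 drops to a single bond, C8-C2 drops to a single bond, and C7-C8 rises to a double bond. The carbonyl bond C4-O1 drops to a single bond. The shape of the transition state is endo.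

One saddle point lies between the two molecules and the ring. How high does it stand? Does its height stay the same number when the same geometries are evaluated at other levels, or when a solvent model surrounds them?

A convention comes before any value: unless something else is named, an energy here is an electronic energy at ωB97M-V/def2-TZVP on geometries from B3LYP-D3(BJ)/def2-SVP in the gas phase, and a barrier is counted from the separated molecules. Under that convention the calculation gives a barrier in electronic energy above the separated molecules at ωB97M-V/def2-TZVP//B3LYP-D3(BJ)/def2-SVP in the gas phase that comes to 30.2 kcal/mol.

Now the level of theory. Set side by side, keeping the structures of the saddle point and of the minima on both sides as B3LYP-D3(BJ)/def2-SVP gave them, the barrier in electronic energy above the separated molecules in the gas phase is 25.8 kcal/mol at B3LYP-D3(BJ)/def2-SVP, 29.7 kcal/mol at B3LYP-D3(BJ)/def2-TZVP, 29.0 kcal/mol at M06-2X/6-311+G(d,p), 26.8 kcal/mol at M06-2X/6-31G(d) and 30.2 kcal/mol at ωB97M-V/def2-TZVP. Each of the other levels can be referred to the one that produced the geometries. For the same functional with another basis, in electronic energy in the gas phase, the change from B3LYP-D3(BJ)/def2-SVP to B3LYP-D3(BJ)/def2-TZVP//B3LYP-D3(BJ)/def2-SVP raises the barrier, counted from the separated molecules, by 3.9 kcal/mol. For the second functional, in electronic energy in the gas phase, the change from B3LYP-D3(BJ)/def2-SVP to M06-2X/6-311+G(d,p)//B3LYP-D3(BJ)/def2-SVP raises the barrier, counted from the separated molecules, by 3.2 kcal/mol. With its other basis, in electronic energy in the gas phase, the change from B3LYP-D3(BJ)/def2-SVP to M06-2X/6-31G(d)//B3LYP-D3(BJ)/def2-SVP moves the barrier, counted from the separated molecules, by 1.0 kcal/mol, which counts as about the same.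

The medium comes next, and four continuum descriptions are at hand. For acetonitrile, going from the gas phase to a conductor-like polarizable continuum model of acetonitrile at B3LYP-D3(BJ)/def2-SVP, in electronic energy, raises the barrier, counted from the separated molecules, by 2.2 kcal/mol. In the second description of that solvent, going from the gas phase to the SMD (solvation model based on density) continuum model of acetonitrile at B3LYP-D3(BJ)/def2-SVP, in electronic energy, raises the barrier, counted from the separated molecules, by 2.2 kcal/mol. For toluene, going from the gas phase to a conductor-like polarizable continuum model of toluene at B3LYP-D3(BJ)/def2-SVP, in electronic energy, raises the barrier, counted from the separated molecules, by 1.2 kcal/mol. Finally, going from the gas phase to the SMD (solvation model based on density) continuum model of toluene at B3LYP-D3(BJ)/def2-SVP, in electronic energy, raises the barrier, counted from the separated molecules, by 2.0 kcal/mol.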